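What the forecaster could see: the structures, the bonds that change, the level, the medium and what was asked. What it could not see: any number from the calculation. So I start where it started, with the drawing.

`N#Cc1cccc(S[C:6]([O:2][CH2:9][CH:7]=[CH2:1])=[S:4])c1>>N#Cc1cccc(S[C:6](=[O:2])[S:4][CH2:1][CH:7]=[CH2:9])c1`

As drawn, from left to right, this step is a concerted [3,3] rearrangement of an O-allylic thiono compound to the S-allylic thiolo compound.

Reading the reactant: C6 carries S4 as a thiocarbonyl sulfur, O2 as a single-bonded oxygen, and a second sulfur that leads to the ring with the cyano group. O2 holds the allyl chain, running C9, C7, C1, with the double bond at the far end between C7 and C1. In the product S4 holds the chain through C1. S4-C1 forms and O2-C9 breaks. C6-O2 rises to a double bond and S4-C6 drops to a single bond. In the chain, C9-C7 rises to a double bond and C7-C1 drops to a single bond. The reacting atoms O2, C9, C7, C1, S4 and C6 form a ring of six atoms, in a boat shape at the transition state.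

Now the forecaster's line of thought. It reasoned that the cyano group should make S4 a slightly less nucleophilic terminus and raise the barrier a little. It thought the effect would be small because it would have to pass through a sulfur and a ring. The forecaster judged the boat to be the decisive feature. It expected the boat to eclipse the allyl carbons with the thiocarbonyl fragment and to bring the flagpole positions into contact. The barrier should therefore stand above that of a chair.

For the look of the saddle point, it expected the step to run strongly downhill because a carbon-oxygen double bond would replace a carbon-sulfur double bond. The forecaster concluded that the transition state should come before the midpoint. The carbon-oxygen bond would then be only moderately stretched. The forecaster reasoned that the new sulfur-carbon bond would still be long since large, soft sulfur would begin bonding at greater separation.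

Now the energy. What follows is electronic energy at ωB97M-V/def2-TZVP on geometries from B3LYP-D3(BJ)/def2-SVP in the gas phase wherever nothing else is named, with each barrier counted from the minimum at the reactant end of the path. The calculation gives a barrier in electronic energy above the minimum at the reactant end of the path at ωB97M-V/def2-TZVP//B3LYP-D3(BJ)/def2-SVP in the gas phase that comes to 30.1 kcal/mol. The blind forecast of 28.0 kcal/mol for the barrier in electronic energy above the minimum at the reactant end of the path at ωB97M-V/def2-TZVP//B3LYP-D3(BJ)/def2-SVP in the gas phase was 2.1 kcal/mol too low. The path runs in one stage. The overall balance comes to a -14.5 kcal/mol reaction energy in electronic energy between the minima at the two ends of the path at ωB97M-V/def2-TZVP//B3LYP-D3(BJ)/def2-SVP in the gas phase.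

Next, the geometry of the two bonds that matter. The breaking bond starts from O2-C9 at 1.45 Å at the reactant end of the path, and the optimised structure has O2-C9 at 1.90 Å at the transition state. The forecast of 2.05 Å for O2-C9 was 0.15 Å too long, which counts as a hit. For the forming bond, the computed values are S4-C1 at 1.85 Å at the product end of the path and S4-C1 at 2.60 Å at the transition state. The forecast of 2.55 Å for S4-C1 was 0.05 Å too short, which counts as a hit.

That leaves the question of how far along the saddle point sits. The bond orders are of Wiberg's kind, in the IAO basis and the charges are IAO charges, at B3LYP-D3(BJ)/def2-SVP. The two bonds in question carry an S4-C1 bond order of 0.29 at the transition state and an O2-C9 bond order of 0.42. The C6 side of the ring has a C6-O2 bond order of 1.46 and an S4-C6 bond order of 1.41. The C7 side has a C9-C7 bond order of 1.35 and a C7-C1 bond order of 1.56. For the charges, the oxygen end carries a charge of -0.29 e on O2 at the reactant end of the path and a charge of -0.37 e on O2 at the transition state, and the allyl terminus carries a charge of -0.26 e on C1 at the reactant end of the path and a charge of -0.18 e on C1 at the transition state. S4-C1 stands at 30% of its change in bond order, and O2-C9 stands at 53% of its change in bond order. On average the two forming and breaking bonds stand at 41% of their change in bond order, with a synchronicity of 0.73 at the transition state. The blind forecast that the transition state would be early does not hold: this is a central transition state.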